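`CC(=O)[N-:5]/[N+:4](C)=[N:2]/C.C1C[CH:7]=[CH:8]O1`

Notes for later, straight off the drawing. In the nitrogen chain, N5 carries the acetyl group and the formal negative charge, N4 in the middle carries a methyl group and the formal positive charge, and N2 at the other end carries the second methyl group. N2 and N4 are joined by a double bond. In the alkene partner, C8 sits next to the ring oxygen and C7 sits next to a ring methylene group, and each of the two holds one hydrogen. The step as drawn: `CC(=O)[N-:5]/[N+:4](C)=[N:2]/C.C1C[CH:7]=[CH:8]O1>>CC(=O)[N:5]1[N:4](C)[N:2](C)[C@@H:8]2OCC[C@H:7]12`.

The step drawn here, read from left to right, is a 1,3-dipolar cycloaddition of an azimine to an alkene.

Reading across the arrow, N2-C8 forms and N5-C7 forms. So C8 ends up bonded to N2 and the ring oxygen, while C7 ends up bonded to N5 and the ring methylene group. N2-N4 drops to a single bond, and C8-C7 drops to a single bond. The formal charges are gone on the product side, where N4 keeps its methyl group and N5 keeps its acetyl group. In the product as drawn, a five-membered ring with three nitrogens in a row shares one bond with the five-membered ring that holds the oxygen.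

The drawing stops there, and the energies along the path have to come from the calculation. Its transition state is exo. The path has a single stage. For all the numbers below, energies are given in electronic energy at B3LYP-D3(BJ)/def2-SVP in the gas phase and a barrier is counted from the complex of the two partners, unless something else is named. Also worth keeping in mind: bond orders are Wiberg bond orders in the IAO basis.

Where does the transition state lie? The transition state is reached at 48% of the stretch of the path in which the bonds change. Turning to N2-C8 and N5-C7, the point at 48% of the stretch of the path in which the bonds change has an electronic energy at B3LYP-D3(BJ)/def2-SVP in the gas phase of 16.5 kcal/mol above the complex of the two partners, with 2.10 Å for N2-C8 (bond order 0.37), 2.18 Å for N5-C7 (0.32).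

How high is the climb? It comes out as a barrier of 16.5 kcal/mol in electronic energy above the complex of the two partners at B3LYP-D3(BJ)/def2-SVP in the gas phase, set beside a barrier of 21.7 kcal/mol in electronic energy above the complex of the two partners at ωB97M-V/def2-TZVP//B3LYP-D3(BJ)/def2-SVP in the gas phase.

How far have the two forming bonds come at the transition state? Early or late is judged here by the bond orders: on average the two forming bonds have come 35% of their way at the transition state (early under 40%, late over 60%), which makes it early; the place on the way, in per cent of the stretch, is a second measure.

Then N2-C8 and N5-C7 again: the point at 74% of the stretch of the path in which the bonds change has an electronic energy at B3LYP-D3(BJ)/def2-SVP in the gas phase of 5.9 kcal/mol above the complex of the two partners, with 1.76 Å for N2-C8 (bond order 0.74), 1.94 Å for N5-C7 (0.64). Careful: the point at 74% of that stretch is not the path's end: its energy stands 37.1 kcal/mol above the minimum at the product end of the path. The step as a whole has a reaction energy of -31.2 kcal/mol in electronic energy between the minima at the two ends of the path at B3LYP-D3(BJ)/def2-SVP in the gas phase.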